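What can be said about the barrier of this rearrangement while nothing has yet been computed for the molecule itself? The starting point is the drawing.

The reactant `N[C@@H:3]([CH2:7]O)[CH:9]1O[O:8]1` carries a three-membered ring made of C9 and two oxygen atoms. C9 is joined to C3, and C3 bears an amino group and the hydroxymethyl carbon C7. With labels the change reads `N[C@@H:3]([CH2:7]O)[CH:9]1O[O:8]1>>N[C@@H:3]1[O:8]O[C@H:9]1[CH2:7]O`. The product `N[C@@H:3]1[O:8]O[C@H:9]1[CH2:7]O` has a four-membered ring of C3, O8, the second oxygen and C9.

Which bonds must change to get from one drawing to the other? C9-O8 breaks, and C3-O8 forms, so O8 moves from one carbon to its neighbour. C3-C7 breaks, and C9-C7 forms, so the hydroxymethyl carbon moves the opposite way. The reacting atoms C3, C7, C9 and O8 form a ring of four atoms at the transition state.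

Is there a set of related reactions to lean on?

What makes these reactions one class: C9-C7 and C3-O8 form, and C3-C7 and C9-O8 break; one reactant molecule; the RGD1 data set, computed anew at B3LYP-D3(BJ)/def2-SVP. Nothing else is shared by rule. The numbers of the class are counted over the 57 reactions of this class from the RGD1 data set that we have computed anew, each with a path of our own that joins its two ends.

What kind of energy is being discussed? Here a convention is needed: unless something else is named, an energy here is an electronic energy at ωB97M-V/def2-TZVP on geometries from B3LYP-D3(BJ)/def2-SVP in the gas phase, and a barrier is counted from the minimum at the reactant end of the path.

How close does such a card come when it is tried on its own entries? The test over these reactions yields a mean absolute error of 4.1 kcal/mol for the card's own estimate of the barrier in electronic energy (the median of the other members), each member left out in turn.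

Where does the anchor lie? The collected reactions have a median barrier of the class of 86.7 kcal/mol in electronic energy above the minimum at the reactant end of the path. This number is a median; it is a statement about the collection.

What does the card then say for the present molecule, and how does that compare with the calculation? Here the class card's estimate of 86.7 kcal/mol for the barrier in electronic energy above the minimum at the reactant end of the path at ωB97M-V/def2-TZVP//B3LYP-D3(BJ)/def2-SVP in the gas phase, made without this reaction, came out 18.3 kcal/mol too high.

What is the height of this reaction's own saddle point? The path for this molecule has a barrier of 68.4 kcal/mol in electronic energy above the minimum at the reactant end of the path at ωB97M-V/def2-TZVP//B3LYP-D3(BJ)/def2-SVP in the gas phase. Between its two ends, the calculation finds a reaction energy of -7.1 kcal/mol in electronic energy between the minima at the two ends of the path at ωB97M-V/def2-TZVP//B3LYP-D3(BJ)/def2-SVP in the gas phase.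

Now the geometry. What distances do the transition states of the collected reactions show for the two forming bonds? They have a median C9-C7 length of 2.15 Å at the transition states of the class and a median C3-O8 length of 2.38 Å. Toward the edges of the distributions stand a 90th-percentile C9-C7 length of 2.33 Å, a 10th-percentile C3-O8 length of 1.96 Å and a 10th-percentile C9-O8 length of 1.93 Å.

How do the card's length estimates stand against this saddle point? For the migrating carbon, the class card's estimate of 2.16 Å for C9-C7 at the transition state, made without this reaction, came out 0.18 Å too long, and the class card's estimate of 2.23 Å for C3-C7 at the transition state, made without this reaction, came out 0.04 Å too long. For the migrating oxygen, the class card's estimate of 2.38 Å for C3-O8 at the transition state, made without this reaction, came out 0.32 Å too short, and the class card's estimate of 2.18 Å for C9-O8 at the transition state, made without this reaction, came out 0.25 Å too long. The optimised saddle point itself has 1.98 Å for C9-C7 and 2.70 Å for C3-O8 and 2.19 Å for C3-C7 and 1.93 Å for C9-O8 at the transition state.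

A length alone does not tell how far a bond has changed, and for that a second convention comes in: bond orders are Wiberg bond orders in the IAO basis, at B3LYP-D3(BJ)/def2-SVP.

Which of the two new bonds has come further? By this measure, at the transition state, C3-O8 is less advanced than C9-C7.

How do the breaking bonds stand relative to the carbon-carbon bond that forms? Here at the transition state, C9-C7 is less advanced than C3-C7, and at the transition state, C9-C7 is less advanced than C9-O8.

And where along the path does the saddle point lie? In the calculation, the saddle point is central.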